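The reaction `Fc1ccccc1-c1cc[c:6]([N:8]=[N+:7]=[N-:9])[n:5]c1>>Fc1ccccc1-c1cc[c:6]2[n:8][n:7][n:9][n:5]2c1` has an azide chain on C6, and C6 is bonded to the ring nitrogen N5 of a pyridine ring. In the chain, N8 is the atom attached to C6, N7 the middle atom and N9 the end atom. An ortho-fluorophenyl group sits on the ring carbon para to C6 and meta to N5. The one bond that forms is N5-N9, and no bond breaks as drawn. The product holds a five-membered ring of four nitrogens and one carbon, fused to the six-membered ring. As drawn, from left to right, this step is an azide-tetrazole ring closure.

The forecaster pictured the lone pair of N5 attacking N9 during a bending of the azide toward the closed geometry. The forecaster reasoned that the cost would lie in this distortion and in a partial disruption of the pyridine ring at C6 and N5. The aryl group was thought to be mildly withdrawing and to have a small effect on barrier and equilibrium. The height of the barrier should depend on the bending that the azide needs. The reaction should be close to thermoneutral and slightly downhill, because the gain of the fused bicycle would be balanced by the loss of favourable azide bonding and by the disruption of the pyridine ring.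

How high is the saddle point? Unless something else is named, an energy here is an electronic energy at ωB97M-V/def2-TZVP on geometries from B3LYP-D3(BJ)/def2-SVP in the gas phase, and a barrier is counted from the reactant at its lowest located minimum. The calculation gives a 20.1 kcal/mol barrier in electronic energy above the reactant at its lowest located minimum at ωB97M-V/def2-TZVP//B3LYP-D3(BJ)/def2-SVP in the gas phase. The blind forecast of 25.0 kcal/mol for the barrier in electronic energy above the reactant at its lowest located minimum at ωB97M-V/def2-TZVP//B3LYP-D3(BJ)/def2-SVP in the gas phase came out 4.9 kcal/mol too high.

The bare electronic energy is one kind of barrier among several. With zero-point energy the climb stands at a 19.6 kcal/mol barrier in electronic energy with zero-point energy above the reactant at its lowest located minimum at ωB97M-V/def2-TZVP//B3LYP-D3(BJ)/def2-SVP in the gas phase. Going from electronic energy to electronic energy with zero-point energy at B3LYP-D3(BJ)/def2-SVP in the gas phase moves the barrier, counted from the reactant at its lowest located minimum, by 0.5 kcal/mol, which counts as about the same. The next kind is enthalpy, with a 19.0 kcal/mol barrier in enthalpy above the reactant at its lowest located minimum at ωB97M-V/def2-TZVP//B3LYP-D3(BJ)/def2-SVP in the gas phase. Going from electronic energy to enthalpy at B3LYP-D3(BJ)/def2-SVP in the gas phase lowers the barrier, counted from the reactant at its lowest located minimum, by 1.2 kcal/mol. The free energy, with all vibrations treated as harmonic, comes to a 20.4 kcal/mol barrier in free energy (harmonic, 1 atm) above the reactant at its lowest located minimum at ωB97M-V/def2-TZVP//B3LYP-D3(BJ)/def2-SVP in the gas phase.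

Grimme's treatment of low modes gives each vibration an entropy between that of a harmonic oscillator and that of a free rotor, closer to the rotor the softer the vibration, while zero-point energy and enthalpy stay harmonic. This treatment yields a 20.2 kcal/mol barrier in free energy (low modes after Grimme, 1 atm) above the reactant at its lowest located minimum at ωB97M-V/def2-TZVP//B3LYP-D3(BJ)/def2-SVP in the gas phase. A change of standard state gives a 20.4 kcal/mol barrier in free energy (harmonic, 1 M) above the reactant at its lowest located minimum at ωB97M-V/def2-TZVP//B3LYP-D3(BJ)/def2-SVP in the gas phase and a 20.2 kcal/mol barrier in free energy (low modes after Grimme, 1 M) above the reactant at its lowest located minimum at ωB97M-V/def2-TZVP//B3LYP-D3(BJ)/def2-SVP in the gas phase.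

The count can also start from its own zero, and that choice gives a 20.1 kcal/mol barrier in electronic energy above the minimum at the reactant end of the path at ωB97M-V/def2-TZVP//B3LYP-D3(BJ)/def2-SVP in the gas phase.

Now the end of the step. The closure has a -4.2 kcal/mol reaction energy in electronic energy between the minima at the two ends of the path at ωB97M-V/def2-TZVP//B3LYP-D3(BJ)/def2-SVP in the gas phase. The step also has a -4.2 kcal/mol reaction energy in electronic energy between the separate, relaxed molecules of the two sides at ωB97M-V/def2-TZVP//B3LYP-D3(BJ)/def2-SVP in the gas phase. The geometry level gives a 1.8 kcal/mol reaction energy in electronic energy between the minima at the two ends of the path at B3LYP-D3(BJ)/def2-SVP in the gas phase. The blind forecast of -4.0 kcal/mol for the reaction energy in electronic energy between the separate, relaxed molecules of the two sides at ωB97M-V/def2-TZVP//B3LYP-D3(BJ)/def2-SVP in the gas phase came out 0.2 kcal/mol too high, which counts as a hit.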